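`c1ccc(O[C:8]([CH:3]=[C:1]=[O:5])=[O:10])cc1.[CH2:2]=[O:6]>>c1ccc(O[C:8]2=[CH:3][C:1](=[O:5])[O:6][CH2:2][O:10]2)cc1`

`c1ccc(O[C:8]([CH:3]=[C:1]=[O:5])=[O:10])cc1.COC[CH:2]=[O:6]>>COC[C@@H:2]1[O:10][C:8](Oc2ccccc2)=[CH:3][C:1](=[O:5])[O:6]1`

As drawn, from left to right, either reaction is a [4+2] cycloaddition of an alpha-oxoketene with a carbonyl compound to a 1,3-dioxin-4-one.

The only change between the two structures is on C2 of the carbonyl partner: where the hydrogen member has a hydrogen, the methoxymethyl member has a methoxymethyl group. The partner in the hydrogen member is formaldehyde, with two hydrogens on C2. The partner in the methoxymethyl member is methoxyacetaldehyde, with one hydrogen and the methoxymethyl group on C2. The group therefore sits directly on a reacting atom, one that takes on a new bond.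

The other reactant is the same in both members. It is a ketene, with C1 double-bonded to O5 and to C3, and C3 is joined to C8. C8 is the carbon of a phenyl ester, carrying the carbonyl oxygen O10 and a phenoxy group.

Two bonds form in both members: O10-C2 and C1-O6. No bond breaks outright; the double bonds are redrawn. C2-O6, O10-C8 and C3-C1 each drop to a single bond, and C8-C3 rises to a double bond.

Each product is a six-membered ring. In it, C2 stands between O6 and O10, C1 is a carbonyl carbon bearing O5, and the phenoxy group stays on C8. The hydrogen member's product has two hydrogens on C2, and the methoxymethyl member's product has one hydrogen and the methoxymethyl group there.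

Both members' barriers are counted from the separated molecules; gaps of 1.0 kcal/mol or less are left uncalled; one set of geometries, from B3LYP-D3(BJ)/def2-SVP, serves both levels; every barrier below is an electronic energy in the gas phase.

The hydrogen member comes to a barrier of 5.7 kcal/mol at M06-2X/def2-TZVP, the methoxymethyl member to one of 4.5 kcal/mol: the methoxymethyl member has the lower one, by 1.2 kcal/mol.

The hydrogen member's barrier stands at 4.4 kcal/mol and the methoxymethyl member's at 2.6 kcal/mol at ωB97M-V/def2-TZVP: the methoxymethyl member has the lower one, by 1.8 kcal/mol.

From M06-2X/def2-TZVP to ωB97M-V/def2-TZVP the hydrogen member's barrier moves by -1.3 kcal/mol and the methoxymethyl member's by -1.9 kcal/mol; taken as the methoxymethyl member's barrier less the hydrogen member's, the gap is -1.2 kcal/mol at M06-2X/def2-TZVP and -1.8 kcal/mol at ωB97M-V/def2-TZVP, a move of 0.6 kcal/mol.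

Taking the counted pairs of the class together, 628 pairs of 377 reactions, barriers move by 1.3 kcal/mol in the median, gaps by 0.3 kcal/mol, each taken without its sign; in eight of ten pairs the gap moves by 0.6 kcal/mol at most; the order that is called at M06-2X/def2-TZVP, in 302 pairs, stands at ωB97M-V/def2-TZVP in 245, is turned round in none and is too close to call in 57; this pair is among those counted.

Where a further pair of the class comes in, the gap at ωB97M-V/def2-TZVP is usually found within 0.6 kcal/mol of the gap at M06-2X/def2-TZVP; the barriers themselves move at least twice as far: 1.3 kcal/mol in the median against 0.3 kcal/mol; what is counted is how the change of level carries through a pair, not the error of either level.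

With 0.6 kcal/mol, the move of this pair's gap lies within the 0.6 kcal/mol that eight of ten keep; and the order stands: the lower barrier is the methoxymethyl member's at M06-2X/def2-TZVP and at ωB97M-V/def2-TZVP.

How often such an estimate holds was counted on some computed cases of the class; for further cases it may hold less often.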